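Which bonds have to be made and broken in `CC(C)(C)[CH:2]=[C:1]=O.BrC=[C:5]=[O:4]>>CC(C)(C)[C@@H:2]1[C:1](=O)[O:4]/[C:5]1=C\Br`? You have to make two: C2-C5 and C1-O4. The step drawn here, read from left to right, is a [2+2] cycloaddition of two ketenes to a 4-alkylidene beta-lactone (the diketene type).

What stands on the left? One molecule is `CC(C)(C)[CH:2]=[C:1]=O`, tert-butylketene: C2 carries a hydrogen and the tert-butyl group, and it is double-bonded to C1, which is double-bonded to an oxygen. The other is `[O:4]=[C:5]=CBr`, bromoketene: C5 is double-bonded to O4 and also to a carbon that bears a bromine and a hydrogen. And on the right? There is one molecule, `CC(C)(C)[C@@H:2]1[C:1](=O)[O:4]/[C:5]1=C\Br`, with a ring of four atoms. Does any bond go altogether? None does, but C2-C1 drops to a single bond, and C5-O4 drops to a single bond. Now look at the reacting atoms in the product. C2 has single bonds to its hydrogen, the tert-butyl group, C1 and C5. C1 bears a carbonyl oxygen and O4, which makes it the carbon of the lactone group. C5 bears O4 and a double bond to the bromine-bearing carbon outside the ring. The drawing fixes both the configuration at C2 and the geometry of that double bond.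

By reaction energy is meant the difference between the separate, relaxed molecules of the two sides; the comparison is of electronic energies in the gas phase; the two levels differ in how the energy is computed, not in the structures: the geometries are those of B3LYP-D3(BJ)/def2-SVP. At B3LYP-D3(BJ)/def2-SVP this step's reaction energy is -35.6 kcal/mol; at B3LYP-D3(BJ)/def2-TZVP it is -29.0 kcal/mol; that is a shift of +6.6 kcal/mol. In this class, with 134 steps counted, the median shift is +6.4 kcal/mol, with eight of ten between +5.9 kcal/mol and +7.2 kcal/mol; this step is not among those counted; it lies inside that span. For a further step of this class, add 6.4 kcal/mol to the value at B3LYP-D3(BJ)/def2-SVP, and the result estimates that step's reaction energy at B3LYP-D3(BJ)/def2-TZVP, allowing 0.8 kcal/mol (how far that span reaches from its median); it is the shift's spread that the margin measures: how near either level comes to the true value is another matter. Worked on this step, -35.6 kcal/mol plus 6.4 kcal/mol makes -29.2 kcal/mol, where B3LYP-D3(BJ)/def2-TZVP gives -29.0 kcal/mol, 0.2 kcal/mol away, inside the margin. On the same geometries the more reliable ωB97M-V/def2-TZVP gives this step a reaction energy of -35.9 kcal/mol.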